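Question: how high is the barrier of the step below, and how does that figure depend on the kind of energy and on the point from which it is counted?

The step is `C[C:7](C)=[N+:4]=[N-:5].O=[N+]([O-])c1ccc(C[C:1]#[CH:2])cc1>>C[C:7]1(C)[N:4]=[N:5][C:1](Cc2ccc([N+](=O)[O-])cc2)=[CH:2]1`. C7 carries two methyl groups and is bound to N4, and N5 is the terminal nitrogen of the diazo group. C2 is the terminal alkyne carbon with its hydrogen, and C1 carries a methylene group that links it to a para-nitrophenyl ring. The new bonds are C7-C2 and N5-C1. The product holds a ring of five atoms.

The step drawn here, read from left to right, is a 1,3-dipolar cycloaddition of a diazo compound to an alkyne.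

The forecaster reasoned that the two methyl groups on C7 would make the diazo carbon a better nucleophile. The forecaster expected the remote nitro group to lower the alkyne orbitals only slightly. The forecaster inferred its barrier from a nucleophilic dipole meeting an unactivated alkyne. The forecaster expected a strongly negative reaction energy from a weak alkyne pi bond and two conjugated double bonds kept in the ring. The quaternary centre at C7 inside the small ring should temper that figure somewhat.

Unless the sentence names something else, read every energy as electronic energy at ωB97M-V/def2-TZVP on geometries from B3LYP-D3(BJ)/def2-SVP in the gas phase and every barrier as measured from the separated molecules. The calculation arrives at a barrier that comes to 11.5 kcal/mol above the separated molecules, in electronic energy at ωB97M-V/def2-TZVP//B3LYP-D3(BJ)/def2-SVP in the gas phase. The blind forecast of 13.0 kcal/mol for the barrier in electronic energy above the separated molecules at ωB97M-V/def2-TZVP//B3LYP-D3(BJ)/def2-SVP in the gas phase was 1.5 kcal/mol too high, which counts as a hit.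

Zero-point energy is the first correction, and with it the step has a barrier that comes to 12.6 kcal/mol above the separated molecules, in electronic energy with zero-point energy at ωB97M-V/def2-TZVP//B3LYP-D3(BJ)/def2-SVP in the gas phase. Enthalpy comes next, with a barrier that comes to 12.1 kcal/mol above the separated molecules, in enthalpy at ωB97M-V/def2-TZVP//B3LYP-D3(BJ)/def2-SVP in the gas phase. Free energy follows, and here the step shows a barrier that comes to 24.8 kcal/mol above the separated molecules, in free energy (harmonic, 1 atm) at ωB97M-V/def2-TZVP//B3LYP-D3(BJ)/def2-SVP in the gas phase. Going from electronic energy to free energy (harmonic, 1 atm) at B3LYP-D3(BJ)/def2-SVP in the gas phase raises the barrier, counted from the separated molecules, by 13.3 kcal/mol.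

The treatment of low modes after Grimme gives each vibration an entropy between that of a harmonic oscillator and that of a free rotor, closer to the rotor the softer the vibration, while zero-point energy and enthalpy stay harmonic. With that treatment the step has a barrier that comes to 26.0 kcal/mol above the separated molecules, in free energy (low modes after Grimme, 1 atm) at ωB97M-V/def2-TZVP//B3LYP-D3(BJ)/def2-SVP in the gas phase. For the other standard state, the harmonic treatment shows a barrier that comes to 22.9 kcal/mol above the separated molecules, in free energy (harmonic, 1 M) at ωB97M-V/def2-TZVP//B3LYP-D3(BJ)/def2-SVP in the gas phase. The low-mode treatment at that standard state shows a barrier that comes to 24.1 kcal/mol above the separated molecules, in free energy (low modes after Grimme, 1 M) at ωB97M-V/def2-TZVP//B3LYP-D3(BJ)/def2-SVP in the gas phase.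

So far every count began at the separated molecules. The two partners also form a complex, and from that minimum the step has a barrier that comes to 18.7 kcal/mol above the complex of the two partners, in electronic energy at ωB97M-V/def2-TZVP//B3LYP-D3(BJ)/def2-SVP in the gas phase. From the same complex the free-energy count shows a barrier that comes to 20.9 kcal/mol above the complex of the two partners, in free energy (harmonic, 1 atm) at ωB97M-V/def2-TZVP//B3LYP-D3(BJ)/def2-SVP in the gas phase. Counted from the complex of the two partners the barrier in electronic energy at B3LYP-D3(BJ)/def2-SVP in the gas phase is 9.3 kcal/mol higher than counted from the separated molecules. The depth of the complex is no sharp number here: in a double-zeta basis close partners borrow each other's basis functions, and that lowers both the complex and the transition state by a few kcal/mol against the separated molecules.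

Where does the step lead? The path spans a reaction energy of -53.8 kcal/mol between the minima at the two ends of the path, in electronic energy at ωB97M-V/def2-TZVP//B3LYP-D3(BJ)/def2-SVP in the gas phase. It also shows a reaction energy of -48.4 kcal/mol between the minima at the two ends of the path, in electronic energy at B3LYP-D3(BJ)/def2-SVP in the gas phase. The step has a reaction energy of -61.0 kcal/mol between the separate, relaxed molecules of the two sides, in electronic energy at ωB97M-V/def2-TZVP//B3LYP-D3(BJ)/def2-SVP in the gas phase. The blind forecast of -52.0 kcal/mol for the reaction energy in electronic energy between the separate, relaxed molecules of the two sides at ωB97M-V/def2-TZVP//B3LYP-D3(BJ)/def2-SVP in the gas phase was 9.0 kcal/mol too high.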